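Start with what the drawing shows and trust nothing else yet. In `C[C@@H:8]1[C:2](c2ccc(Br)cc2)=[CH:5][CH2:9][S:3]1(=O)=O` a methyl group sits on C8, a para-bromophenyl group sits on the neighbouring C2, and two oxygens sit on S3. C9 carries hydrogens and no other group, and C5 next to it carries one hydrogen. S3 is bonded to both C8 and C9. The whole step is drawn as `C[C@@H:8]1[C:2](c2ccc(Br)cc2)=[CH:5][CH2:9][S:3]1(=O)=O>>C/[CH:8]=[C:2](/c1ccc(Br)cc1)[CH:5]=[CH2:9].O=[S:3]=O`. The step drawn here, read from left to right, is a cheletropic loss of sulfur dioxide from a 3-sulfolene to a diene. Two bonds break, C8-S3 and C9-S3. C2-C5 drops to a single bond, and C8-C2 and C5-C9 each rise to a double bond.

From these structures alone, what should one believe? The forecaster reasoned that the electrons would reorganize in a single event through one transition state. It expected one stage and no intermediate. The forecaster argued that the two bonds to sulfur would differ. It reasoned that stretching C8-S3 would let partial allylic character develop over C8, C2 and C5. The forecaster expected the methyl on C8 and the aryl on C2 to stabilize that character, though it was probably mistaken about the aryl, which sits on the middle carbon of that allyl unit, where conjugation gives little help. C9 would have no such alkyl help. So C8-S3 should lengthen ahead of C9-S3. The forecaster thought that the products would lie roughly level with the reactant or mildly above it in electronic energy, and it concluded that the transition state should be central. The forecaster expected both substituents to lower the barrier relative to the bare ring.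

Now test all that. Energies are given in electronic energy at B3LYP-D3(BJ)/def2-SVP in the gas phase, unless something else is named, and a barrier is counted from the minimum at the reactant end of the path. Bond orders are Wiberg bond orders in the IAO basis and charges are IAO charges. Where do C8-S3 and C9-S3 stand at the opening point of the stretch? At 1% of the stretch of the path in which the bonds change the electronic energy at B3LYP-D3(BJ)/def2-SVP in the gas phase is 8.9 kcal/mol above the minimum at the reactant end of the path, with C8-S3 at 1.87 Å (bond order 0.70), C9-S3 at 1.89 Å (0.70). How many stages does the loss of S3 take? The blind forecast that the path would run in one stage holds: the path has a single stage.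

Where does the transition state lie? The transition state comes at 50% of the stretch of the path in which the bonds change. And what do C8-S3 and C9-S3 measure at that place? At 50% of the stretch of the path in which the bonds change the electronic energy at B3LYP-D3(BJ)/def2-SVP in the gas phase is 23.4 kcal/mol above the minimum at the reactant end of the path, with C8-S3 at 2.20 Å (bond order 0.41), C9-S3 at 2.45 Å (0.28). As for position, the blind forecast that the transition state would be central holds: judged by how far the bond changes have come, the transition state is central.

How high is that saddle point? The climb comes out as a barrier of 23.4 kcal/mol in electronic energy above the minimum at the reactant end of the path at B3LYP-D3(BJ)/def2-SVP in the gas phase. Beside it stands a barrier of 37.4 kcal/mol in electronic energy above the minimum at the reactant end of the path at ωB97M-V/def2-TZVP//B3LYP-D3(BJ)/def2-SVP in the gas phase. For the height, the blind forecast of 33.0 kcal/mol for the barrier in electronic energy above the minimum at the reactant end of the path at B3LYP-D3(BJ)/def2-SVP in the gas phase came out 9.6 kcal/mol too high.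

Do C8-S3 and C9-S3 go in turn? C8-S3 reaches half of its change at 52% of the stretch of the path in which the bonds change, and C9-S3 reaches half of its change at 41% of that stretch. At the transition state, C9-S3 is further along than C8-S3. The blind forecast that C8-S3 would change before C9-S3 along the path has the numbers leaning against it: they put C9-S3 ahead, though not by enough on every measure for a firm call.

What is left of C8-S3 and C9-S3 at the far edge of the stretch? At 98% of the stretch of the path in which the bonds change the electronic energy at B3LYP-D3(BJ)/def2-SVP in the gas phase is 12.3 kcal/mol above the minimum at the reactant end of the path, with C8-S3 at 2.72 Å (bond order 0.09), C9-S3 at 2.93 Å (0.04). At 98% of that stretch the path is not yet at its end: the energy there lies 9.1 kcal/mol above the minimum at the product end of the path. The calculation gives a 3.2 kcal/mol reaction energy in electronic energy between the minima at the two ends of the path at B3LYP-D3(BJ)/def2-SVP in the gas phase. On the same geometries the more reliable ωB97M-V/def2-TZVP gives this step a reaction energy of +15.3 kcal/mol.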